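How high is the barrier of the step `C=CC(=O)N(C[CH:2]=[CH2:3])c1c(Nc2ncc3cc(-c4c(Cl)c(OC)cc(OC)c4Cl)ccc3n2)c(C)cc(S(N)(=O)=O)[c:6]1>>C=CC(=O)N1C[C@H:2]([CH2:3])[c:6]2c(S(N)(=O)=O)cc(C)c(Nc3ncc4cc(-c5c(Cl)c(OC)cc(OC)c5Cl)ccc4n3)c21`, and how far apart are the reacting atoms at its transition state?

The drawing shows an attack of an aryl radical on an allyl group that closes a five-membered ring.

The answer begins with the drawing. In the reactant, C6 is the radical carbon of the benzene ring; one ring neighbour bears the sulfonamide group and the other bears the nitrogen. That nitrogen carries an acryloyl group and the allyl group, whose inner alkene carbon is C2 and whose terminal carbon is C3.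

One bond forms: C2-C6. None breaks as drawn. C3-C2 drops to a single bond, and the radical carbon of the product is C3, a methylene end attached to the new ring.

Two questions arise from this. How long is the forming bond at the saddle point, and how much has C3-C2 changed there?

The optimised transition state has C2-C6 of length 2.31 Å in the transition structure and a C3-C2 distance of 1.34 Å in the transition structure. The alkene of the reactant shows C3-C2 of length 1.32 Å at the path's start. The product shows C3-C2 of length 1.48 Å in the path's last minimum and a C2-C6 distance of 1.53 Å at the product end.

What does this closure cost in energy? For the energies, the zero is the minimum on the reactant side, in gas-phase electronic energy. The structures and energies were computed with a neural network potential named OrbMol v2. This step has a barrier that comes to 3.6 kcal/mol. And what separates its two sides? The closure comes with a reaction energy that comes to -31.1 kcal/mol from start to end of the path. The path was traced from one starting conformer. The potential imitates ωB97M-V/def2-TZVPD.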